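What could the forecaster see? It had the two drawn molecules, the product, the list of bonds that change, and the level and medium of the calculation. It had no energy, no distance and no bond order. The reaction is `C=C[CH2:4][CH:7]=[CH2:6].[CH:1]#[CH:3]>>C=C/[CH:4]=[CH:7]/[CH2:6][CH:3]=[CH2:1]`, and partner A is `C=C[CH2:4][CH:7]=[CH2:6]`, which bears C4, C6, C7 and H4, and partner B is `[CH:1]#[CH:3]`, which bears C1 and C3.

What do the structures alone demand? H4 sits on C4, a methylene carbon flanked by a vinyl group on each side. C3-C6 forms, C1-H4 forms and C4-H4 breaks. C4-C7 rises to a double bond, and C7-C6 drops to a single bond. The triple bond of the small molecule becomes the terminal double bond of the product. The six reacting atoms C1, C3, C6, C7, C4 and H4 close a ring at the transition state. In the product the new double bond stands next to the vinyl group that took no part.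

How high did the forecaster think the climb would be? The forecaster reasoned that the second vinyl group on C4 should ease the departure of H4. It reasoned further that the conjugated diene of the product would add driving force. The forecaster judged the alkyne to be an unactivated partner that would bring no polar help. The barrier was therefore expected to stay high, yet below what a plain monoalkene should need with the same alkyne.

What geometry did it picture? The forecaster pictured a roughly synchronous transition state in which the hydrogen transfer would run somewhat further than the carbon-carbon bond formation. From this it guessed one distance for the forming bond to carbon and one for the forming bond to hydrogen.

Where on the path did it put the saddle point? The forecaster argued that bond formation would be partial on both fronts and that the product should be considerably more stable than the reactants. It concluded that the transition state should be central.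

What does the saddle point look like in the calculation? The optimised geometry shows 1.50 Å for C1-H4 and 2.26 Å for C3-C6 and 1.29 Å for C4-H4 at the transition state. For scale, the calculation gives a C4-H4 distance of 1.11 Å at the reactant end of the path, and the two new bonds end as a C1-H4 distance of 1.09 Å at the product end of the path and a C3-C6 distance of 1.51 Å. The structure has a single imaginary frequency of 1004i cm-1, and of the stretching of the three forming and breaking bonds in the imaginary mode, C1-H4 makes up 55%. In the same mode, of the stretching of the three forming and breaking bonds in the imaginary mode, C4-H4 makes up 42%, and of the stretching of the three forming and breaking bonds in the imaginary mode, C3-C6 makes up 3%.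

How far have the bonds changed there? A word on definitions comes before the answer: the charges are IAO charges and the bond orders are of Wiberg's kind, in the IAO basis, at B3LYP-D3(BJ)/def2-SVP. By that measure the calculation gives C1-H4 with a bond order of 0.34 at the transition state, C3-C6 with a bond order of 0.32 and C4-H4 with a bond order of 0.56. On average the three forming and breaking bonds stand at 35% of their change in bond order. Along the whole route, the path has a single stage.

Does charge move between the two molecules? According to the calculation, partner A has given up 0.08 e of charge at the transition state. The orbital energies leave both directions open, because the gap from the HOMO of partner A to the LUMO of partner B at B3LYP-D3(BJ)/def2-SVP, 8.0 eV, and the gap from the HOMO of partner B to the LUMO of partner A at B3LYP-D3(BJ)/def2-SVP, 8.0 eV, are about the same.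

What does the climb cost? On the convention, energies are given in electronic energy at M06-2X/def2-TZVP//B3LYP-D3(BJ)/def2-SVP in the gas phase, unless something else is named, and a barrier is counted from the separated molecules. The calculation gives a 29.3 kcal/mol barrier in electronic energy above the separated molecules at M06-2X/def2-TZVP//B3LYP-D3(BJ)/def2-SVP in the gas phase. Across the methods used, the same saddle point gives a barrier in electronic energy above the separated molecules in the gas phase of 21.9 kcal/mol at B3LYP-D3(BJ)/def2-SVP, 30.3 kcal/mol at ωB97M-V/def2-TZVP and 29.3 kcal/mol at M06-2X/def2-TZVP. Bending the two molecules into their shapes at the saddle point has its own price, and the electronic distortion energy of partner B at B3LYP-D3(BJ)/def2-SVP in the gas phase, 13.6 kcal/mol, is smaller than that of partner A, 21.4 kcal/mol. Against that cost the calculation sets an electronic interaction energy of -13.2 kcal/mol between the two distorted partners at the transition state at B3LYP-D3(BJ)/def2-SVP in the gas phase.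

Now the verdicts, item by item. On the barrier: the blind forecast of 31.0 kcal/mol for the barrier in electronic energy above the separated molecules at M06-2X/def2-TZVP//B3LYP-D3(BJ)/def2-SVP in the gas phase came out 1.7 kcal/mol too high, which counts as a hit. On the bond to hydrogen: the blind forecast of 1.45 Å for C1-H4 at the transition state came out 0.05 Å too short, which counts as a hit. On the carbon-carbon bond: the forecast of 2.15 Å for C3-C6 came out 0.11 Å too short, which counts as a hit. On the place of the saddle point along the path: the blind forecast that the transition state would be central does not hold: this is an early transition state.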